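In the reaction `CC(C)(C)/[C:9](=[N:7]\C)[C:4](C)=[N+:1]=[N-:5]>>CC(C)(C)[c:9]1[n:7](C)[n:5][n:1][c:4]1C`, C9 carries a tert-butyl group and stands in a double bond to N7, which bears a methyl group. C4, bonded to C9, bears a methyl group and the diazo unit, with N1 attached to C4 and N5 at the open end; N1 has the formal positive charge and N5 the formal negative one. The two ends of this chain are N7 and N5, and N7-N5 forms. In the same step, C9-C4 rises to a double bond, and N7-C9 and C4-N1 each drop to a single bond. The product `Cc1nnn(C)c1C(C)(C)C` contains a five-membered ring of three nitrogen atoms and two carbon atoms, with a methyl group on one ring nitrogen and the tert-butyl group and the other methyl group on the two ring carbons. The step drawn here, read from left to right, is a ring closure of an alpha-diazoimine to a 1,2,3-triazole.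

How high is the saddle point between these two structures? What does "the barrier" mean, given that one saddle point can be quoted in several kinds of energy? How far apart do those numbers lie? What follows is electronic energy at ωB97M-V/def2-TZVP on geometries from B3LYP-D3(BJ)/def2-SVP in the gas phase wherever nothing else is named, with each barrier counted from the reactant at its lowest located minimum. The calculation assigns the ring closure a barrier of 7.9 kcal/mol in electronic energy above the reactant at its lowest located minimum at ωB97M-V/def2-TZVP//B3LYP-D3(BJ)/def2-SVP in the gas phase.

The first correction to this number is the zero-point energy, and with it the computed step has a barrier of 7.6 kcal/mol in electronic energy with zero-point energy above the reactant at its lowest located minimum at ωB97M-V/def2-TZVP//B3LYP-D3(BJ)/def2-SVP in the gas phase. The next quantity is the heat taken up at constant pressure in passing from the reactant to the saddle point. For this kind of energy, the ring closure has a barrier of 7.2 kcal/mol in enthalpy above the reactant at its lowest located minimum at ωB97M-V/def2-TZVP//B3LYP-D3(BJ)/def2-SVP in the gas phase. On the method used for the geometries, going from electronic energy to enthalpy at B3LYP-D3(BJ)/def2-SVP in the gas phase moves the barrier, counted from the reactant at its lowest located minimum, by 0.8 kcal/mol, which counts as about the same.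

Free energy follows, first with all vibrations treated as harmonic, and here the step has a barrier of 8.2 kcal/mol in free energy (harmonic, 1 atm) above the reactant at its lowest located minimum at ωB97M-V/def2-TZVP//B3LYP-D3(BJ)/def2-SVP in the gas phase. The treatment of the low modes is the next choice, which gives the step a barrier of 8.1 kcal/mol in free energy (low modes after Grimme, 1 atm) above the reactant at its lowest located minimum at ωB97M-V/def2-TZVP//B3LYP-D3(BJ)/def2-SVP in the gas phase. The remaining choice is the standard state. With harmonic vibrations, the ring closure then has a barrier of 8.2 kcal/mol in free energy (harmonic, 1 M) above the reactant at its lowest located minimum at ωB97M-V/def2-TZVP//B3LYP-D3(BJ)/def2-SVP in the gas phase. With the low modes treated after Grimme, it has a barrier of 8.1 kcal/mol in free energy (low modes after Grimme, 1 M) above the reactant at its lowest located minimum at ωB97M-V/def2-TZVP//B3LYP-D3(BJ)/def2-SVP in the gas phase.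

Where does the step lead once the ring has closed? The step has a -40.8 kcal/mol reaction energy in electronic energy between the minima at the two ends of the path at ωB97M-V/def2-TZVP//B3LYP-D3(BJ)/def2-SVP in the gas phase. The calculation gives a -37.0 kcal/mol reaction energy in electronic energy between the minima at the two ends of the path at B3LYP-D3(BJ)/def2-SVP in the gas phase.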